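Here is today's step, and you can read a good deal off it as drawn: `N/[CH:7]=[N:9]/O[CH:2]=O>>N[CH2:7][N:9]1O[C:2]1=O`. What sits on the reacting atoms? C7 carries an amino group and is joined to N9 by a double bond. N9 carries an oxygen, and that oxygen carries a formyl group, whose carbon is C2 and whose hydrogen is H2.

Now go across the arrow. H2 ends up on C7, and C2 ends up on N9. C7-H2 forms, C2-N9 forms, C2-H2 breaks, and C7-N9 drops to a single bond. On the right of the arrow, N9, the oxygen and C2 make up a ring of three atoms. And at the saddle point? There the reacting atoms C7, N9, C2 and H2 form a ring of four atoms.

The saddle point and the minima on both sides were optimised at B3LYP-D3(BJ)/def2-SVP in the gas phase, and every other level you meet here is a single point on those geometries. You have two questions to put. How high is the barrier for this step? And how far does that number differ from level to level?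

One thing to keep in mind from here on: unless something else is named, an energy here is an electronic energy at B3LYP-D3(BJ)/def2-SVP in the gas phase, and a barrier is counted from the minimum at the reactant end of the path.

Begin with the level that shares its basis set with the geometry's own level. In electronic energy in the gas phase, the change from B3LYP-D3(BJ)/def2-SVP to B3LYP/def2-SVP//B3LYP-D3(BJ)/def2-SVP moves the barrier, counted from the minimum at the reactant end of the path, by 0.6 kcal/mol, which counts as about the same. Now take the level with another functional and another basis set. In electronic energy in the gas phase, the change from B3LYP-D3(BJ)/def2-SVP to ωB97M-V/def2-TZVP//B3LYP-D3(BJ)/def2-SVP lowers the barrier, counted from the minimum at the reactant end of the path, by 1.4 kcal/mol.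

What are the barriers themselves? Take them in the same order of levels, with the geometry's own level in front. Keeping the structures of the saddle point and of the minima on both sides as B3LYP-D3(BJ)/def2-SVP gave them, the barrier in electronic energy above the minimum at the reactant end of the path in the gas phase is 83.2 kcal/mol at B3LYP-D3(BJ)/def2-SVP, 83.9 kcal/mol at B3LYP/def2-SVP and 81.8 kcal/mol at ωB97M-V/def2-TZVP.

And the other end of the path? For the geometry's own level, the calculation has a reaction energy of 28.1 kcal/mol in electronic energy between the minima at the two ends of the path at B3LYP-D3(BJ)/def2-SVP in the gas phase. Next in line stands a reaction energy of 28.6 kcal/mol in electronic energy between the minima at the two ends of the path at B3LYP/def2-SVP//B3LYP-D3(BJ)/def2-SVP in the gas phase. Last comes a reaction energy of 24.5 kcal/mol in electronic energy between the minima at the two ends of the path at ωB97M-V/def2-TZVP//B3LYP-D3(BJ)/def2-SVP in the gas phase.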